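Notes to self on one cycloaddition, `Cl[c:7]1o[cH:8][cH:1][cH:4]1.CN(C)C(=O)[CH:3]=[CH2:5]>>CN(C)C(=O)[C@H:3]1[C@:7]2(Cl)O[C@@H:8]([CH:1]=[CH:4]2)[CH2:5]1`. Start with the drawn structures. The diene is `Cl[c:7]1[cH:4][cH:1][cH:8]o1`, a five-membered ring with one oxygen; C7 carries the chlorine and sits next to the ring oxygen, and C8 on the other side of the oxygen carries a hydrogen. The partner is `[CH2:5]=[CH:3]C(=O)N(C)C`: C3 bears the dimethylamide group, C5 is the free methylene end. C7-C3 forms and C8-C5 forms. C4-C1 rises to a double bond, while C3-C5 drops to a single bond. The reacting atoms make a ring of six at the saddle point, and the arrangement is endo, with the amide carbonyl group s-cis to the C3-C5 double bond. The product is `CN(C)C(=O)[C@@H:3]1[CH2:5][C@@H:8]2[CH:1]=[CH:4][C@@:7]1(Cl)O2`, with the oxygen bridging C7 and C8.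

What would one expect without numbers? The forecaster reasoned that the diene gives up part of its cyclic stabilisation on reacting. It thought the chlorine on C7 would make the diene somewhat less reactive toward this partner. The forecaster argued that the amide nitrogen feeds into the carbonyl group, so the alkene should be only weakly activated. It expected these points to push the barrier up. For the reaction energy the forecaster reasoned that two new sigma bonds replace two pi bonds, and that the lost stabilisation and the bridged skeleton would eat into that gain.

Convention for the energies: what follows is electronic energy at ωB97M-V/def2-TZVP on geometries from B3LYP-D3(BJ)/def2-SVP in the gas phase wherever nothing else is named, with each barrier counted from the separated molecules. For the saddle point the calculation finds a barrier in electronic energy above the separated molecules at ωB97M-V/def2-TZVP//B3LYP-D3(BJ)/def2-SVP in the gas phase that comes to 16.3 kcal/mol. On the height of the climb: the blind forecast of 22.0 kcal/mol for the barrier in electronic energy above the separated molecules at ωB97M-V/def2-TZVP//B3LYP-D3(BJ)/def2-SVP in the gas phase came out 5.7 kcal/mol too high. The product side comes with a reaction energy in electronic energy between the separate, relaxed molecules of the two sides at ωB97M-V/def2-TZVP//B3LYP-D3(BJ)/def2-SVP in the gas phase that comes to -18.9 kcal/mol. The blind forecast of -11.0 kcal/mol for the reaction energy in electronic energy between the separate, relaxed molecules of the two sides at ωB97M-V/def2-TZVP//B3LYP-D3(BJ)/def2-SVP in the gas phase came out 7.9 kcal/mol too high.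

Now the same saddle point in other kinds of energy. With zero-point energy, going from electronic energy to electronic energy with zero-point energy at B3LYP-D3(BJ)/def2-SVP in the gas phase raises the barrier, counted from the separated molecules, by 1.4 kcal/mol. For enthalpy, going from electronic energy to enthalpy at B3LYP-D3(BJ)/def2-SVP in the gas phase moves the barrier, counted from the separated molecules, by 0.7 kcal/mol, which counts as about the same. Next comes a barrier in free energy (harmonic, 1 atm) above the separated molecules at ωB97M-V/def2-TZVP//B3LYP-D3(BJ)/def2-SVP in the gas phase that comes to 31.4 kcal/mol. Treating the low modes differently gives a barrier in free energy (low modes after Grimme, 1 atm) above the separated molecules at ωB97M-V/def2-TZVP//B3LYP-D3(BJ)/def2-SVP in the gas phase that comes to 31.9 kcal/mol. The standard state of a free energy for dissolved species is unit molar concentration of each species, as opposed to the unit pressure of an ideal gas. With that change the computed value is a barrier in free energy (harmonic, 1 M) above the separated molecules at ωB97M-V/def2-TZVP//B3LYP-D3(BJ)/def2-SVP in the gas phase that comes to 29.6 kcal/mol.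

Last point, the zero of the count. The two partners can form a complex, and from there the calculation has a barrier in electronic energy above the complex of the two partners at ωB97M-V/def2-TZVP//B3LYP-D3(BJ)/def2-SVP in the gas phase that comes to 22.4 kcal/mol.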